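Put this step on the board with me: `CC(C)[C:2]#[C:1][CH2:5][O:8][S:6]C>>CC(C)[C:2]([S@@:6](C)=[O:8])=[C:1]=[CH2:5]`. The forecaster's first thought went to the sulfur: it reasoned that the new sulfur-oxygen double bond should be much more stable than the weak oxygen-sulfur single bond.

Before you follow that thought, read the drawing yourself. C5 carries O8, O8 carries S6, and S6 carries a methyl group. C1 and C2 are the alkyne carbons, C1 is joined to C5, and C2 bears the isopropyl group. In the product C2 bears S6 and the isopropyl group, and O8 is bound to S6 alone. What has to change? C2-S6 forms, C5-O8 breaks, C1-C5 gains double-bond character, O8-S6 gains double-bond character, and C2-C1 drops from a triple to a double bond. Go round the loop S6, O8, C5, C1, C2 and you have a ring of five atoms at the transition state. As drawn, from left to right, this step is a [2,3]-sigmatropic rearrangement of a propargylic sulfenate to an allenyl sulfoxide.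

Back to the forecaster. From the sulfur argument, the forecaster concluded that the reaction should be clearly exothermic. It reasoned that the transition state should therefore come early. What would that mean for the two bonds? Set against a normal single bond, the forming sulfur-carbon bond should still be clearly incomplete. The carbon-oxygen bond should be stretched only moderately. And the barrier, how high? The forecaster argued that the missing polar stabilisation should keep the barrier from being lower. It reasoned that the favourable energetics should keep it from being higher.

Now to the calculation, and to the forming bond C2-S6. Start at the product, where the calculation has C2-S6 at 1.86 Å at the product end of the path. At the saddle point the optimised structure has C2-S6 at 2.31 Å at the transition state. The forecast of 2.40 Å for C2-S6 is 0.09 Å longer than the calculated value and counts as a hit.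

Now the breaking bond: the reactant shows C5-O8 at 1.43 Å at the reactant end of the path, and the saddle point has C5-O8 at 1.94 Å at the transition state. The forecast of 1.95 Å for C5-O8 is 0.01 Å longer than the calculated value and counts as a hit.

How far have these two bonds come? The charges are IAO charges and the bond orders are of Wiberg's kind, in the IAO basis, at B3LYP-D3(BJ)/def2-SVP. The forming and the breaking bond stand at a bond order of 0.39 for C2-S6 at the transition state and a bond order of 0.44 for C5-O8. Along the rest of the ring you find a bond order of 1.45 for C1-C5, a bond order of 1.14 for O8-S6 and a bond order of 2.29 for C2-C1. In terms of progress, C2-S6 has covered 50% of the way to its product bond order, and C5-O8 has covered 55% of the way to its product bond order. At the transition state, C5-O8 and C2-S6 are about equally far along, with a synchronicity of 0.95 at the transition state. The two forming and breaking bonds have made 52% of their change in bond order on average at the transition state. Where does that leave the saddle point on the path? The blind forecast that the transition state would be early does not hold: the saddle point is central.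

What happens to the charge on sulfur? The reactant has S6 with a charge of 0.32 e at the reactant end of the path, and the saddle point has S6 with a charge of 0.69 e at the transition state. For oxygen, the reactant has O8 with a charge of -0.50 e at the reactant end of the path, and the saddle point has O8 with a charge of -0.67 e at the transition state. How many stages does the path have? The path runs in one stage.

One convention before the energies: unless the sentence names something else, read every energy as electronic energy at ωB97M-V/def2-TZVP on geometries from B3LYP-D3(BJ)/def2-SVP in the gas phase and every barrier as measured from the reactant at its lowest located minimum. Between the two ends of the step lies a reaction energy of -3.1 kcal/mol between the reactant and the product, each at its lowest located minimum, in electronic energy at ωB97M-V/def2-TZVP//B3LYP-D3(BJ)/def2-SVP in the gas phase. And the climb to the saddle point, across the levels? The barrier in electronic energy above the reactant at its lowest located minimum in the gas phase, always with the saddle point and the minima on both sides as optimised at B3LYP-D3(BJ)/def2-SVP, comes to 21.8 kcal/mol at B3LYP-D3(BJ)/def2-SVP, 28.8 kcal/mol at M06-2X/6-31G(d), 22.7 kcal/mol at PBE0-D3(BJ)/def2-SVP, 17.1 kcal/mol at PBE0-D3(BJ)/def2-TZVP and 22.7 kcal/mol at ωB97M-V/def2-TZVP. The blind forecast of 20.0 kcal/mol for the barrier in electronic energy above the reactant at its lowest located minimum at ωB97M-V/def2-TZVP//B3LYP-D3(BJ)/def2-SVP in the gas phase lies 2.7 kcal/mol under the calculated value.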